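The forecaster could see only the structures and the bonds that change; it could see no number of the calculation. The reaction as drawn is `N#Cc1cccc([N:1]=[N+:4]=[N-:2])c1.CN(C)[CH:8]=[CH2:9]>>CN(C)[C@@H:8]1[N:1](c2cccc(C#N)c2)[N:4]=[N:2][CH2:9]1`. The step drawn here, read from left to right, is a 1,3-dipolar cycloaddition of an azide to an alkene. Partner A is `N#Cc1cccc([N:1]=[N+:4]=[N-:2])c1`, which bears N1, N2 and N4, and partner B is `[CH2:9]=[CH:8]N(C)C`, which bears C8 and C9.

Read off the drawing, N1 carries the aryl ring with its cyano group, N4 is the central nitrogen of the azide chain and N2 is its terminal nitrogen. The azide is drawn with a formal positive charge on N4 and a formal negative charge on N2. In the other molecule, C8 carries the dimethylamino group and C9 is the methylene end. Two bonds form, N1-C8 and N2-C9, and they close a five-membered ring of N1, N4, N2, C9 and C8. In the same step, N1-N4 and C8-C9 each drop to a single bond.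

The forecaster reasoned that the dimethylamino group on C8 would push electron density onto C9. It reasoned that the cyano-substituted aryl ring on N1 would drain density from the azide chain and make N2 the most electrophilic site. The forecaster concluded that the pairing of C9 with N2 should give the step a pronounced donor-acceptor character. It pictured an attack of C9 on N2 with the second bond trailing. The forecaster expected N2-C9 to be the shorter forming bond at the transition state. It expected N1-C8 to stay long because the dimethylamino group should stabilise the positive charge developing at C8. The forecaster judged that the transition state should be early. It reasoned that the strong push-pull match should keep the barrier low.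

The geometry of the optimised saddle point comes next. For the bond at the terminal nitrogen, the calculation gives an N2-C9 distance of 1.97 Å at the transition state. The forecast of 2.05 Å for N2-C9 proved 0.08 Å too long, which counts as a hit. The bond at the aryl-bearing nitrogen stands at an N1-C8 distance of 2.53 Å. The forecast of 2.50 Å for N1-C8 proved 0.03 Å too short, which counts as a hit. In the finished ring the path reaches an N1-C8 distance of 1.50 Å at the product end of the path and an N2-C9 distance of 1.47 Å.

How far have the bonds come at the saddle point? By bond order is meant the Wiberg bond order in the IAO basis, by charge the IAO charge, at B3LYP-D3(BJ)/def2-SVP. Inside the old framework the structure has an N1-N4 bond order of 1.34 at the transition state, a C8-C9 bond order of 1.39 and an N4-N2 bond order of 2.00. The new links carry an N1-C8 bond order of 0.14 and an N2-C9 bond order of 0.48. N1-C8 has made 15% of its change in bond order, and N2-C9 has made 48% of its change in bond order. The two forming bonds have made 31% of their change in bond order on average. The blind forecast that the transition state would be early holds: the saddle point is early. Along the path the bonds change in one stage, and N2-C9 is further along than N1-C8 at the transition state.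

Between the two molecules, partner B has given up 0.36 e of charge at the transition state, and partner A has taken up 0.36 e of charge at the transition state. On the frontier orbitals, the gap from the HOMO of partner B to the LUMO of partner A at B3LYP-D3(BJ)/def2-SVP, 3.2 eV, is smaller than the gap from the HOMO of partner A to the LUMO of partner B at B3LYP-D3(BJ)/def2-SVP, 8.0 eV.

The energies remain. Here the level is ωB97M-V/def2-TZVP//B3LYP-D3(BJ)/def2-SVP in the gas phase, energies are told in electronic energy and a barrier is measured from the complex of the two partners, save where something else is named. Bending the two molecules into their saddle-point shapes has its price: the electronic distortion energy of partner B at B3LYP-D3(BJ)/def2-SVP in the gas phase, 6.0 kcal/mol, is smaller than that of partner A, 24.2 kcal/mol. Against that price stands an electronic interaction energy of -25.8 kcal/mol between the two distorted partners at the transition state at B3LYP-D3(BJ)/def2-SVP in the gas phase. The end of the path lies at a -22.2 kcal/mol reaction energy between the minima at the two ends of the path, in electronic energy at ωB97M-V/def2-TZVP//B3LYP-D3(BJ)/def2-SVP in the gas phase. The lighter level of theory provides a 4.5 kcal/mol barrier above the separated molecules, in electronic energy at B3LYP-D3(BJ)/def2-SVP in the gas phase. For the step itself the calculation arrives at an 18.5 kcal/mol barrier above the complex of the two partners, in electronic energy at ωB97M-V/def2-TZVP//B3LYP-D3(BJ)/def2-SVP in the gas phase. The blind forecast of 13.0 kcal/mol for the barrier in electronic energy above the complex of the two partners at ωB97M-V/def2-TZVP//B3LYP-D3(BJ)/def2-SVP in the gas phase proved 5.5 kcal/mol too low.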